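`C[C:2](=[CH2:5])[C:7](F)=[CH2:4].C[CH:6]=[O:1]`

As drawn, the diene `[CH2:5]=[C:2](C)[C:7](=[CH2:4])F` carries a methyl group on C2 and a fluorine on C7, and its two methylene ends stand next to those carbons, C4 beside C7 and C5 beside C2. The partner is an aldehyde whose carbonyl carbon C6 is joined to O1 and bears either a methyl group, in `C[CH:6]=[O:1]`, or a trifluoromethyl group, in `[O:1]=[CH:6]C(F)(F)F`. Two bonds form, C4-C6 and C5-O1, and the ring that closes holds six atoms. C7-C2 rises to a double bond, while C4-C7, C2-C5 and C6-O1 each drop to a single bond. The one change between the two reactions sits on C6, an atom that gains a bond; the diene is the same in both. For each member the transition state in the calculation is the exo one, with the reacting atoms forming a ring of six atoms.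

From these structures one would expect the outcome to depend on how low the empty orbital of the carbonyl lies. The forecaster reasoned that a weakly donating methyl group would leave the aldehyde a poor partner for the diene. The forecaster thought that a trifluoromethyl group would pull that orbital down and make C6 more electrophilic. Bond formation at C4-C6 would then be accelerated. The forecaster concluded that the trifluoromethyl member would have the lower barrier, and it judged that the gap between the two members would be clear.

Energies are given in electronic energy at ωB97M-V/def2-TZVP//B3LYP-D3(BJ)/def2-SVP in the gas phase, unless something else is named, and a barrier is counted from the separated molecules. The blind forecast that the trifluoromethyl member would have the lower barrier holds: the barrier in electronic energy above the separated molecules at ωB97M-V/def2-TZVP//B3LYP-D3(BJ)/def2-SVP in the gas phase for the methyl member, 27.4 kcal/mol, is higher than that for the trifluoromethyl member, 17.0 kcal/mol. As for the size of the gap, the blind forecast of 6.0 kcal/mol for the gap by which the trifluoromethyl member would lie below the other, both barriers taken in electronic energy above the separated molecules at ωB97M-V/def2-TZVP//B3LYP-D3(BJ)/def2-SVP in the gas phase, came out 4.4 kcal/mol too small. The barrier in electronic energy above the separated molecules at ωB97M-V/def2-TZVP//B3LYP-D3(BJ)/def2-SVP in the gas phase of the trifluoromethyl member lies 10.4 kcal/mol below that of the methyl member.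

The transition states come next. By bond order is meant the Wiberg bond order in the IAO basis, by charge the IAO charge, at B3LYP-D3(BJ)/def2-SVP. The changed group stands on C6, and the bond that C6 gains is C4-C6. The two members are about the same in the share of its change in bond order that C4-C6 has made, the charge on C4, the charge on C5 and the charge on O1, all at the transition state.

The other new bond, C5-O1, closes on the carbonyl oxygen. C5-O1 has covered 35% of the way to its product bond order at the transition state of the methyl member, and C5-O1 has covered 30% of the way to its product bond order at the transition state of the trifluoromethyl member. At the transition state of the trifluoromethyl member, C4-C6 is further along than C5-O1. Turning to the atom that carries the group, the charge on C6 at the transition state of the methyl member, 0.17 e, is more positive than that at the transition state of the trifluoromethyl member, 0.11 e.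

The step ends in the ring of `CC1=C(F)C[C@H](C)OC1` for the methyl member and of `CC1=C(F)C[C@H](C(F)(F)F)OC1` for the trifluoromethyl member. The reaction energy in electronic energy between the separate, relaxed molecules of the two sides at ωB97M-V/def2-TZVP//B3LYP-D3(BJ)/def2-SVP in the gas phase for the trifluoromethyl member, -36.0 kcal/mol, is lower than that for the methyl member, -27.7 kcal/mol. A second pair of barriers closes the comparison: the barrier in electronic energy above the separated molecules at B3LYP-D3(BJ)/def2-SVP in the gas phase for the trifluoromethyl member, 10.7 kcal/mol, is lower than that for the methyl member, 21.7 kcal/mol.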